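`C[N:8]=[O:9].N/[N:5]=[N:4]/O`

Before any energy is quoted, it is worth asking what has to happen to the atoms. N8-N4 forms and O9-N5 forms; these are the two new bonds between `C[N:8]=[O:9]` and `N/[N:5]=[N:4]/O`. N4-N5 drops to a single bond, and N8-O9 drops to a single bond as well. The product `C[N:8]1[O:9][N:5](N)[N:4]1O` holds N8, O9, N5 and N4 in one ring, with the methyl group on N8, the amino group on N5 and the hydroxyl group on N4. At the saddle point the reacting atoms form a ring of four atoms.

What must be known about the geometries before a barrier means anything? The saddle point and the minima on both sides were optimised at B3LYP-D3(BJ)/def2-SVP in the gas phase; every other level named below is a single point on those structures. A convention for the energies is needed too: what follows is electronic energy at B3LYP-D3(BJ)/def2-SVP in the gas phase wherever nothing else is named, with each barrier counted from the separated molecules.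

How high is the climb to that four-atom ring at the geometry's own level? For this approach of the two molecules the search yields a barrier of 51.6 kcal/mol in electronic energy above the separated molecules at B3LYP-D3(BJ)/def2-SVP in the gas phase.

A sceptic now asks what the other levels say of the same step. What does the number become with the dispersion term left away? The single points then show a barrier of 56.0 kcal/mol in electronic energy above the separated molecules at B3LYP/def2-SVP//B3LYP-D3(BJ)/def2-SVP in the gas phase. What comes out with another functional and another basis set? There the calculation finds a barrier of 57.6 kcal/mol in electronic energy above the separated molecules at M06-2X/def2-TZVP//B3LYP-D3(BJ)/def2-SVP in the gas phase. And the last level of the set? Its answer is a barrier of 55.4 kcal/mol in electronic energy above the separated molecules at ωB97M-V/def2-TZVP//B3LYP-D3(BJ)/def2-SVP in the gas phase.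

Four numbers stand for one step, and a reader who quotes any of them needs the level beside it. How far does each of the three stand from the value at the geometry's own level, and in which direction? The levels are taken in the same order as above. To begin, in electronic energy in the gas phase, the change from B3LYP-D3(BJ)/def2-SVP to B3LYP/def2-SVP//B3LYP-D3(BJ)/def2-SVP raises the barrier, counted from the separated molecules, by 4.5 kcal/mol. Next, in electronic energy in the gas phase, the change from B3LYP-D3(BJ)/def2-SVP to M06-2X/def2-TZVP//B3LYP-D3(BJ)/def2-SVP raises the barrier, counted from the separated molecules, by 6.0 kcal/mol. Finally, in electronic energy in the gas phase, the change from B3LYP-D3(BJ)/def2-SVP to ωB97M-V/def2-TZVP//B3LYP-D3(BJ)/def2-SVP raises the barrier, counted from the separated molecules, by 3.8 kcal/mol.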